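`c12c(CC[CH2:4][N:3]2[C:6]([N:1]2[CH2:5]CC(c3cn(nc3)C)C[CH2:2]2)=[O:7])cccc1`

Start with the bond that turns, C6-N1, between the carbonyl carbon and the piperidine nitrogen: `c12c(CC[CH2:4][N:3]2[C:6]([N:1]2[CH2:5]CC(c3cn(nc3)C)C[CH2:2]2)=[O:7])cccc1`. The motion is a rotation about the carbon-nitrogen bond of a urea. Across the carbonyl, N3 sits in a ring fused to benzene, and the far position of the piperidine carries a pyrazole with a methyl group on nitrogen. The source of the structures and energies is OrbMol v2, a neural network potential.

A forecaster was given the kind of step, the drawing and a short note on the start, and no number. It reasoned that the piperidine carried its substituent only at the far position, so C2 and C5 were almost equivalent and the swap should link almost degenerate minima. The barrier, it judged, came mainly from losing the donation of the N1 lone pair into the carbonyl, a donation shared with N3. N3 looked like a poor competitor, its lone pair partly drawn into the fused benzene ring, so N1 should carry a larger share than in a symmetrical urea. Against that it weighed the crowding: the ring carbons at N1 pressed on C4 and the aryl edge, which already twisted and destabilised the start, and rotation relieved part of this. At the transition state it pictured N1 turning pyramidal, its ring roughly perpendicular to the urea plane, while N3 improved its own overlap with the carbonyl. It settled on a barrier well below that of a plain amide and an axis stretched almost to a single bond.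

What did the calculation find? Energies are gas-phase electronic energy, counted from the starting minimum. From there you face a climb of 9.2 kcal/mol to the saddle point. The barrier belongs to a single initial conformer. For the barrier the forecast stood at 11.0 kcal/mol, 1.8 kcal/mol too high. And where does the journey finish? The end lies at 0.6 kcal/mol against the start, which counts as level. OrbMol v2 imitates ωB97M-V with def2-TZVPD.

How do the two ends differ? In the first minimum C2 stands on the side of O7, and in the second minimum C5 does. The drawing makes C2 and C5 equivalent: the two ends differ only in how the rest is folded.

Now follow the axis. C6-N1 is 1.38 Å in the first minimum, 1.43 Å at the saddle point and 1.37 Å in the second minimum. On the axis at the saddle point the forecaster gave 1.45 Å, which is 0.02 Å too long. What happens to the carbonyl itself? C6-O7 is 1.22 Å at all three points. Look next across the carbonyl, towards the fused ring. C6-N3 turns as well on the way. In the first minimum C6-N3 is 1.40 Å, at the transition state 1.37 Å, in the second minimum 1.41 Å. The departure from flat about C6-N3 is about 45° in the first minimum, about 10° in the transition state and about 55° in the second minimum.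

How do the ring carbons travel? The dihedral angle O7-C6-N1-C5 reads 63° at the saddle, against about 135° in the first minimum and about 0° in the second minimum. The dihedral angle O7-C6-N1-C2 moves from about -5° through -67° in the transition state to about -150°. At the saddle point C2 and C5 straddle the carbonyl plane and lean toward O7. And what becomes of the shape at the turning nitrogen? At the saddle point the total of the bond angles around N1 comes to about 340°; it is 348° in the first minimum and 353° in the second minimum. Just one of the two paths over the top was calculated.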